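The bonds to be made and broken are named by the labels in `C=[CH:9][CH2:6][C:3](C)=[C:8](N)[NH2:7]>>[H]/[N:7]=[C:8](\N)[C:3](C)=[CH2:6].C=[CH2:9]`: C9-H7 forms, while N7-H7 and C6-C9 break. The steps classed with this one are steps that start from one molecule, taken from a public data set and computed anew; they share one pattern of bonds with it: a carbon-hydrogen bond forms, a carbon-carbon bond breaks, a hydrogen-nitrogen bond breaks, a carbon-carbon single bond becomes a double bond, a carbon-nitrogen single bond becomes a double bond and a carbon-carbon double bond becomes a single bond. The class takes in which changing bonds share an atom and leaves out all else in a structure; in size the members go up to 9 non-hydrogen atoms.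

What is the starting molecule? It is one open-chain molecule with two carbon-carbon double bonds. One joins C3 and C8. The other stands at the end of the chain, between C9 and its terminal methylene group.

What sits at the reacting atoms? C8 bears two amino groups, and N7 is the nitrogen of one of them, with H7 as one of its two hydrogens. C3 bears a methyl group. C6 is a methylene group between C3 and C9, and C9 bears one hydrogen.

Where does H7 go, and what becomes of the other bonds? H7 passes from N7 to C9. C8-N7 rises to a double bond, C8-C3 drops to a single bond, and C6-C3 rises to a double bond. At the saddle point the reacting atoms H7, N7, C8, C3, C6 and C9 form a ring of six atoms.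

What comes out? Two molecules do. One is `[H]/[N:7]=[C:8](\N)[C:3](=[CH2:6])C`, where N7 bears one hydrogen and C6 is a terminal methylene group on C3. The other is ethene, `C=[CH2:9]`, where C9 bears the former H7.

The geometries come from B3LYP-D3(BJ)/def2-SVP; the barriers, electronic energies in the gas phase, count from the minimum at the reactant end of the path.

This step's barrier is 60.7 kcal/mol at M06-2X/def2-TZVP and 61.2 kcal/mol at ωB97M-V/def2-TZVP: it moves by +0.5 kcal/mol. Over 30 steps of the class, computed alike, that change has a median of +0.4 kcal/mol; its middle eight tenths run from -0.7 kcal/mol to +1.2 kcal/mol: this step lies inside that span. A small median move, +0.4 kcal/mol: the allowance is what to mind; for a next step computed alike expect the barrier at ωB97M-V/def2-TZVP within 1.1 kcal/mol of its barrier at M06-2X/def2-TZVP plus the class's median: of the steps counted, eight of ten or more bear that out. Taken as it is, this step's barrier at M06-2X/def2-TZVP misses the one at ωB97M-V/def2-TZVP by 0.5 kcal/mol; with the median added the sum reads 61.1 kcal/mol and misses by 0.1 kcal/mol: within the allowance. This step is one of the 30 steps counted.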